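Which groups sit on the reacting atoms, and which next to them? You can read that off the drawing: `CC[C:7]1=[CH:5][CH2:4][N:2]=[N:1][CH2:9]1>>CC[C:7]([CH:5]=[CH2:4])=[CH2:9].[N:2]#[N:1]`. The step drawn here, read from left to right, is a retro-Diels-Alder loss of dinitrogen from a 3,6-dihydropyridazine to a diene. What do you have on the left? One molecule, a six-membered ring that runs C7, C5, C4, N2, N1, C9 and back to C7. N1 and N2 share a double bond, and so do C5 and C7. C4 and C9 are methylene groups, each bonded to one ring nitrogen. C5 bears one hydrogen, and C7 bears an ethyl group. What do you have on the right? Two molecules: dinitrogen, made of N1 and N2, and the open-chain diene, which holds C4, C5, C7 and C9. Which bonds are gone? C4-N2 breaks and C9-N1 breaks. Which are new? None joins atoms that were apart: C4-C5 rises to a double bond, C7-C9 rises to a double bond, N1-N2 rises to a triple bond, and C5-C7 drops to a single bond. A reaction energy is the difference between the separate, relaxed molecules of the two sides; the energies are electronic, in the gas phase; the geometries come from B3LYP-D3(BJ)/def2-SVP and stay the same at both levels. This step's reaction energy is -30.6 kcal/mol at B3LYP-D3(BJ)/def2-SVP and -35.7 kcal/mol at ωB97M-V/def2-TZVP: a shift of -5.1 kcal/mol. In this class, with 345 steps counted, the shift has its median at -5.0 kcal/mol; -6.5 kcal/mol to -3.4 kcal/mol holds eight of ten; this step, one of those counted, lies inside that span. As to a further step of the class, the estimate of the reaction energy at ωB97M-V/def2-TZVP is the value at B3LYP-D3(BJ)/def2-SVP less 5.0 kcal/mol; the margin is 1.6 kcal/mol, as far as that span reaches from the median; what the margin covers is the shift's spread among the counted steps, not the error of either level. Applied to this step, the rule turns -30.6 kcal/mol into -35.6 kcal/mol (less 5.0 kcal/mol), against -35.7 kcal/mol at ωB97M-V/def2-TZVP; 0.1 kcal/mol apart, inside the margin.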